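Take the bonds that have to be made in `CC(C)/[CH:2]=[S+:6]/[O-:9].C[C:5](C(F)F)=[CH2:8]>>CC(C)[C@@H:2]1[S:6][O:9][CH2:8][C@:5]1(C)C(F)F`: C2-C5 and O9-C8 are the two new ones, and each of them joins one molecule to the other. Nothing breaks outright as drawn: C2-S6 drops to a single bond, and C5-C8 drops to a single bond. As drawn, from left to right, this step is a 1,3-dipolar cycloaddition of a sulfine (a thiocarbonyl oxide) to an alkene.

Now read the left side with me. What sits on C2? An isopropyl group and a hydrogen, and C2 is double-bonded to S6. S6 carries the positive charge, and O9, bonded to S6, carries the negative charge. What about the alkene? C5 bears a methyl group and a difluoromethyl group, and C8 is a methylene end with two hydrogens, double-bonded to C5. Which alkene carbon goes where? C5 ends up on C2, and C8 ends up on O9. Walk around the product and you meet C2, S6, O9, C8 and C5, and then C2 again, so a ring of five atoms closes. What does C2 carry in the product? S6, C5, the isopropyl group and its hydrogen.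

You have the structures, so follow the step from the reactant end. The transition state here is the exo one, and the reacting atoms form a ring of five atoms in it. Endo and exo go by the alkene's methyl group here, and not by its difluoromethyl group. For the energies, barriers are counted from the complex of the two partners; unless something else is named they are given in electronic energy, in the gas phase, at B3LYP-D3(BJ)/def2-SVP. For the bonds, bond orders are Wiberg bond orders in the IAO basis.

Keep your eye on C2-C5 and O9-C8. At 4% of the stretch of the path in which the bonds change the electronic energy at B3LYP-D3(BJ)/def2-SVP in the gas phase is 9.0 kcal/mol above the complex of the two partners, with C2-C5 at 2.76 Å (bond order 0.05), O9-C8 at 2.52 Å (0.07).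

Where does the transition state lie? The transition state lies at 50% of the stretch of the path in which the bonds change, and judged by how far the bond changes have come, the transition state is early.

How high does it stand? You get a barrier in electronic energy above the complex of the two partners at B3LYP-D3(BJ)/def2-SVP in the gas phase that comes to 19.0 kcal/mol. Beside it stands a barrier in electronic energy above the complex of the two partners at ωB97M-V/def2-TZVP//B3LYP-D3(BJ)/def2-SVP in the gas phase that comes to 27.1 kcal/mol.

How many stages does the path have? The path has a single stage.

Do C2-C5 and O9-C8 change together or one after the other? O9-C8 and C2-C5 are about equally far along at the transition state. C2-C5 reaches half of its change at 59% of the stretch of the path in which the bonds change, and O9-C8 reaches half of its change at 56% of that stretch.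

Now return to C2-C5 and O9-C8 at one more point. At 98% of the stretch of the path in which the bonds change the electronic energy at B3LYP-D3(BJ)/def2-SVP in the gas phase is 15.6 kcal/mol below the complex of the two partners, with C2-C5 at 1.79 Å (bond order 0.88), O9-C8 at 1.49 Å (0.93). The point at 98% of that stretch is not the path's end: its energy stands 14.6 kcal/mol above the minimum at the product end of the path. For the whole step, the calculation gives a reaction energy in electronic energy between the minima at the two ends of the path at B3LYP-D3(BJ)/def2-SVP in the gas phase that comes to -30.2 kcal/mol. A basis as small as def2-SVP describes oxidised sulfur poorly. With the geometries unchanged, a better level, ωB97M-V/def2-TZVP, gives this step a reaction energy of -25.1 kcal/mol.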